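Draw the anion `Clc1ccc([C:6]([CH2:2][C:9](=[O:7])[O-:3])=[O:8])cc1` and look at what surrounds the methylene carbon C2. On one side it is bonded to C9, the carboxylate carbon, which carries O7 and O3, with the negative charge drawn on O3. On the other side it is bonded to C6, the ketone carbon, which carries O8 and a chlorophenyl ring. The chlorine stands on that ring para to C6.

The reaction as drawn is `Clc1ccc([C:6]([CH2:2][C:9](=[O:7])[O-:3])=[O:8])cc1>>[O:7]=[C:9]=[O:3].Clc1ccc([C:6](=[CH2:2])[O-:8])cc1`.

The step drawn here, read from left to right, is a loss of carbon dioxide from a beta-keto carboxylate.

One bond is drawn as breaking, C9-C2. The product drawing tells where its electron pair ends up: C2-C6 rises to a double bond, C6-O8 drops to a single bond, and the negative charge stands on O8. At the other end, O3-C9 rises to a double bond. The two products are carbon dioxide, `O=C=O`, and the anion `C=C([O-])c1ccc(Cl)cc1`.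

From these drawings alone, a forecaster would ask how high the climb is and where the step ends. The forecaster reasoned that the carbonyl at C6 would be essential to take up the pair left on C2. It reasoned that a carbon-carbon single bond would have to break with only part of the new double bond in place at the saddle point, so it expected the climb to come from that mismatch. For the end of the step, the forecaster thought carbon dioxide a very stable product. But it reasoned that the new anion would be less delocalized than the carboxylate, so it expected the products to lie uphill of the reactant on the electronic energy surface.

Now to the calculation. Here the level is ωB97M-V/def2-TZVP//B3LYP-D3(BJ)/ma-def2-SVP (with p functions on hydrogen) in a conductor-like polarizable continuum model of water, energies are told in electronic energy and a barrier is measured from the reactant at its lowest located minimum, save where something else is named; the geometries were optimised in that medium too.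

The calculation finds a barrier of 23.5 kcal/mol at ωB97M-V/def2-TZVP//B3LYP-D3(BJ)/ma-def2-SVP (with p functions on hydrogen) in a conductor-like polarizable continuum model of water, in electronic energy, above the reactant at its lowest located minimum for this step. The blind forecast of 24.0 kcal/mol for the barrier in electronic energy above the reactant at its lowest located minimum at ωB97M-V/def2-TZVP//B3LYP-D3(BJ)/ma-def2-SVP (with p functions on hydrogen) in a conductor-like polarizable continuum model of water proved 0.5 kcal/mol too high, which counts as a hit.

The next question is how far that figure moves with the method. Level after level on the same structures (the saddle point and the minima on both sides, from B3LYP-D3(BJ)/ma-def2-SVP (with p functions on hydrogen)), the barrier in electronic energy above the reactant at its lowest located minimum in a conductor-like polarizable continuum model of water reads 23.9 kcal/mol at B3LYP-D3(BJ)/ma-def2-SVP (with p functions on hydrogen), 22.9 kcal/mol at M06-2X/def2-TZVP, 23.1 kcal/mol at ωB97X-D/def2-TZVP and 23.5 kcal/mol at ωB97M-V/def2-TZVP.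

Three media come next, one at a time. The barrier, counted from the reactant at its lowest located minimum, rises by 9.8 kcal/mol on the way from the gas phase into a conductor-like polarizable continuum model of dichloromethane, at B3LYP-D3(BJ)/ma-def2-SVP (with p functions on hydrogen), both on the geometries optimised in a conductor-like polarizable continuum model of water, in electronic energy. Next, the barrier, counted from the reactant at its lowest located minimum, rises by 10.9 kcal/mol on the way from the gas phase into a conductor-like polarizable continuum model of acetonitrile, at B3LYP-D3(BJ)/ma-def2-SVP (with p functions on hydrogen), both on the geometries optimised in a conductor-like polarizable continuum model of water, in electronic energy. And finally, the barrier, counted from the reactant at its lowest located minimum, rises by 11.1 kcal/mol on the way from the gas phase into a conductor-like polarizable continuum model of water, at B3LYP-D3(BJ)/ma-def2-SVP (with p functions on hydrogen), both on the geometries optimised in a conductor-like polarizable continuum model of water, in electronic energy.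

That leaves the question of where the step leads. The step ends with a 19.8 kcal/mol reaction energy at ωB97M-V/def2-TZVP//B3LYP-D3(BJ)/ma-def2-SVP (with p functions on hydrogen) in a conductor-like polarizable continuum model of water, in electronic energy, between the minima at the two ends of the path. The path also carries a 22.1 kcal/mol reaction energy at B3LYP-D3(BJ)/ma-def2-SVP (with p functions on hydrogen) in a conductor-like polarizable continuum model of water, in electronic energy, between the minima at the two ends of the path. The step has a 23.3 kcal/mol reaction energy at ωB97M-V/def2-TZVP//B3LYP-D3(BJ)/ma-def2-SVP (with p functions on hydrogen) in a conductor-like polarizable continuum model of water, in electronic energy, between the separate, relaxed molecules of the two sides. The blind forecast of 4.0 kcal/mol for the reaction energy in electronic energy between the separate, relaxed molecules of the two sides at ωB97M-V/def2-TZVP//B3LYP-D3(BJ)/ma-def2-SVP (with p functions on hydrogen) in a conductor-like polarizable continuum model of water proved 19.3 kcal/mol too low.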